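A: `C[N:2]=[O:8].C=[CH:4][NH:5]N>>C=[CH:4][O:8][N:2](C)[NH:5]N` and `N[O:10][CH2:3][O:1][CH:9]=O>>[O:1]=[CH2:3].N[O:10][CH:9]=O`. Nitrosomethane adding across the carbon-nitrogen bond of vinylhydrazine, and an aminooxymethyl formate splitting off formaldehyde: how do their barriers lie to each other in electronic energy, and how in free energy once all corrections are in?

B: Start with the nitroso group, and say what N2 and O8 carry.

A: `C[N:2]=[O:8]` is nitrosomethane. N2 bears a methyl group and is double-bonded to O8, and O8 is bound to N2 alone. The other molecule, `C=[CH:4][NH:5]N`, is vinylhydrazine. C4 is the inner carbon of the vinyl group, double-bonded to a terminal methylene and single-bonded to N5. N5 carries one hydrogen and a terminal amino group.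

B: Name the bonds that change around C4.

A: N5-C4 breaks and O8-C4 forms: C4 trades its nitrogen for an oxygen, and the vinyl double bond stands where it stood. On the other side N2-N5 forms, and N2-O8 drops to a single bond. Two bonds form and one breaks. The nitroso unit ends up slotted between C4 and N5. N5 keeps its hydrogen and its amino group, and N2 keeps its methyl group.

B: Then N2 in the product has three single bonds.

A: Yes. In `C=[CH:4][O:8][N:2](C)[NH:5]N` N2 holds the methyl group, O8 and N5. O8 bridges C4 and N2, a vinyl ether oxygen bound to nitrogen. N2, N5 and the amino nitrogen make a chain of three nitrogens. New at the end are the chain of nitrogens and the vinyloxy group; gone are the nitroso double bond and the carbon-nitrogen link of the vinylhydrazine. The reacting atoms N2, O8, C4 and N5 close a ring of four at the saddle point.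

B: Now the formate; place O1 and O10 in the chain.

A: `N[O:10][CH2:3][O:1][CH:9]=O` is one open chain. At one end an amino group sits on O10. O10 is bound to the methylene carbon C3, and C3 is bound to O1. O1 is the ester oxygen of a formyl group, whose carbon C9 carries a hydrogen and a carbonyl oxygen. C3 stands between two oxygens, O10 and O1.

B: C9 is the atom that changes its oxygen.

A: C9-O10 forms and C9-O1 breaks: the formyl group passes from O1 to O10. C3-O10 breaks, and C3-O1 rises to a double bond. One bond forms and two break. C3 keeps both hydrogens, and C9 keeps its hydrogen and its carbonyl oxygen. C3 and O1 leave as formaldehyde, `[O:1]=[CH2:3]`. What remains is `N[O:10][CH:9]=O`, a formate ester of hydroxylamine, bound through the oxygen. The ring at the saddle point has four atoms: C9, O10, C3 and O1.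

B: Set the nitroso addition and the formate chain side by side.

A: Alike are a ring of four reacting atoms, a group handed from one heteroatom to another, and one bond in the ring that changes between double and single. Unlike is much else. The ring of the nitroso addition holds two nitrogens, an oxygen and a carbon; the ring of the formate holds two oxygens and two carbons. The addition ends in a single molecule, the fragmentation in two. A double bond is given up in the addition and made in the fragmentation. Counting what goes in, two molecules go into the first reaction, one into the second reaction; in neither is a hydrogen among the atoms whose bonds form or break.

B: State the footing for the nitroso addition and for the formate alike.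

A: All barriers here stand at ωB97M-V/def2-TZVP on geometries from B3LYP-D3(BJ)/def2-SVP in the gas phase; the first reaction's barriers are counted from the separated molecules, the second's from the minimum at the reactant end of the path. Zero-point and thermal terms come from a frequency calculation at B3LYP-D3(BJ)/def2-SVP, at 298.15 K. The barrier of the first reaction, kind by kind, in kcal/mol: 53.4 (electronic energy), 55.6 (with zero-point energy), 54.3 (enthalpy), 68.6 (free energy, harmonic, 1 atm), 66.8 (free energy, low modes after Grimme, 1 M). From electronic energy to free energy, the second reaction's barrier in kcal/mol reads 53.4 (electronic energy), 50.8 (zero-point energy added), 50.7 (enthalpy), 51.1 (free energy, harmonic, 1 atm), 51.0 (free energy, low modes after Grimme, 1 M). From 1 atm to 1 M: the first reaction's free-energy barrier, in which two molecules become one saddle point, falls by 1.9 kcal/mol at 298.15 K (RT ln 24.46); the second reaction's, in which one species goes in, stays as it is. What is left of the last step once the standard state is set aside, about +0.1 in the first reaction and about 0.0 kcal/mol in the second, is the low modes' treatment after Grimme.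

B: Place the nitroso addition among other closures of four atoms, then the formate.

A: In the calculations, among the 346 reactions from two molecules, with no hydrogen among the atoms whose bonds form or break, whose changing bonds close a ring of four, the step from enthalpy to free energy (harmonic, 1 atm) has a median of +13.6 and its first and last tenth at +12.3 and +14.9 kcal/mol: the first reaction's, +14.3 kcal/mol, lies between these two tenths. Likewise for the single formate chain, the second reaction's step from enthalpy to free energy (harmonic, 1 atm), +0.4 kcal/mol, lies between the first and the last tenth of the 2,894 reactions from one molecule, with no hydrogen among the atoms whose bonds form or break, whose changing bonds close a ring of four: median +0.8, first and last tenth -0.8 and +1.9 kcal/mol.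

B: N2-N5 forms and O8-C4 forms between two separate molecules. The formate chain is one molecule from the start.

A: Side by side, going from enthalpy to free energy (harmonic, 1 atm) moves the first reaction's barrier by +14.3 and the second reaction's by +0.4 kcal/mol: the first reaction's step is the higher by 13.9 kcal/mol. Nitrosomethane and vinylhydrazine are one structure at the saddle point. Of the first reaction's step of +14.3 kcal/mol from enthalpy to free energy (harmonic, 1 atm), translation gives +10.6, rotation +5.4, the vibrations -1.7 kcal/mol. The formate chain is still one structure at its saddle point. The second reaction: translation 0.0, rotation 0.0, vibrations +0.4 kcal/mol: together the step of +0.4 kcal/mol from enthalpy to free energy (harmonic, 1 atm). Whole molecules next: translation and rotation, the motion of whole molecules, move the first reaction's barrier by +16.0 and the second reaction's by 0.0 kcal/mol: in the first reaction the vibrations give back a part of what the lost motion costs. Here, as in 100 of 100 pairs of this kind, the reaction from two molecules has the higher step from enthalpy to free energy. At the saddle point the two partners are one structure: what were free motions of two whole molecules are vibrations of one; that costs entropy, and so free energy at 298.15 K.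

B: Back to the opening question on the nitroso addition and the formate.

A: Between addition and fragmentation, in electronic energy the two barriers lie within 1.0 kcal/mol of each other; in free energy (low modes after Grimme, 1 M) the first reaction's is the higher by 15.8 kcal/mol.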